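We begin at the reactant end of the path, while every bond of the molecule is still as drawn. The step, with its reacting atoms labelled, is `C[Si](C)(C)[C@H:8]1[C:7](=O)[CH:4]=[C:1]1F>>C[Si](C)(C)/[CH:8]=[C:1](/F)[CH:4]=[C:7]=O`. As drawn, from left to right, this step is an electrocyclic ring opening of a cyclobutenone to a vinylketene.

The reactant `C[Si](C)(C)[C@H:8]1[C:7](=O)[CH:4]=[C:1]1F` holds one four-membered ring, made of the carbons C1, C4, C7 and C8, joined in that sequence and closed by the bond from C8 back to C1. C1 and C4 share the ring's carbon-carbon double bond. C7 is the carbonyl carbon, doubly bonded to its oxygen and singly bonded to C4 and C8. C8 is the one saturated ring carbon, drawn as a stereocentre, and it carries a hydrogen and the trimethylsilyl group. C1 carries the fluorine, and C4 carries a hydrogen. The two substituents therefore stand on neighbouring ring atoms, C1 and C8, and the carbon with the silyl group is directly bonded to the carbonyl carbon.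

Now read across to the product `C[Si](C)(C)/[CH:8]=[C:1](/F)[CH:4]=[C:7]=O`. It is an open chain: the trimethylsilyl group on C8, which keeps its hydrogen, then C1 with the fluorine, then C4 with its hydrogen, and C7 with the oxygen at the end of the chain.

Comparing the two drawings bond by bond, C7-C8 breaks, and this is the single bond that joined the carbonyl carbon to the carbon with the silyl group. No bond forms between atoms that were apart in the reactant. C7-C4 rises to a double bond, and C7 then carries two double bonds, one to C4 and one to oxygen: this is the ketene unit of the product. C1-C8 rises to a double bond, which places the fluorine and the trimethylsilyl group on the two carbons of one alkene. C4-C1 drops to a single bond, and it links the two carbon-carbon double bonds of the chain. C8 goes from a saturated stereocentre to a doubly bonded carbon. All four ring bonds are therefore touched by the step, one broken and three changed in order, while the fluorine and the trimethylsilyl group remain on the carbons that bore them in the reactant.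

Energies are electronic, at B3LYP-D3(BJ)/def2-SVP in the gas phase, counted from the minimum at the reactant end of the path; how far a bond has come means the share made of its change in Wiberg bond order between the path's two ends. The step has a barrier of 18.2 kcal/mol and a reaction energy of -2.6 kcal/mol. The saddle point in numbers: C7-C8 2.14 Å (bond order 0.41). At the saddle point the breaking bond has come 57% of its way; its class, 632 steps computed alike, has a median of 59%, with eight of ten from 56% to 63%: this step lies at the lower edge of that span, within a point of its end. Halved at the median of their reaction energies, -1.5 kcal/mol, these steps show a median of 58% at the saddle points of the half with the lower reaction energies and of 60% in the other half: in this class the bonds have come less far at the saddle points of the steps with the lower reaction energies; this step is of the half with the lower reaction energies. Three classes computed alike, in the order of their median reaction energies, each with that median and with the median of how far the bonds have come at its saddle points: a 1,3-dipolar cycloaddition of a nitrone to an alkyne, 223 steps: -43.3 kcal/mol, 31%; a transfer of two hydrogens from formic acid to a carbonyl group, drawn as one step, 66 steps: -17.7 kcal/mol, 42%; this step's class, 632 steps: -1.5 kcal/mol, 59%. On a next step of this step's class allow for 4 points to either side of the class's median: eight of ten or more of its steps lie within that; less far the lower that next step's reaction energy.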